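In `CO[C@:6]12[CH:3]=[CH:11][C@H:7]([O:2][C:10]1=O)[C:5](c1cccs1)=[CH:4]2>>CO[c:6]1[cH:3][cH:11][cH:7][c:5](-c2cccs2)[cH:4]1.O=[C:10]=[O:2]` two bonds have to break, C6-C10 and C7-O2, and no bond forms between atoms that start out unconnected. In the reactant, the carbons C6, C3, C11, C7, C5 and C4 are joined in that order into a closed ring, which carries double bonds between C3 and C11 and between C4 and C5. C6 and C7 lie three bonds apart along either side of this ring, and a link of two further atoms connects them: the carbonyl carbon C10 is bonded to C6, and the ester oxygen O2 is bonded to C7 and to C10. Besides its bond to O2, C10 bears a doubly bonded oxygen. C6 also carries a methoxy group, while C7 carries one hydrogen. C5, the ring neighbour of C7, bears a thiophene ring, attached through the thiophene carbon next to sulfur. C4, with one hydrogen, stands between C5 and C6, and C3 and C11 each bear one hydrogen as well. C10 and O2 leave as carbon dioxide, in which O2-C10 rises to a double bond. The carbon ring becomes a benzene ring, new in the product, where C6 now bears the methoxy group as its one substituent and C7 a lone hydrogen.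

We have computed 30 reactions of this reaction's class ourselves and counted them into a card (the numbers of one class's reactions, counted together); as drawn, each of them is a retro-Diels-Alder loss of carbon dioxide from the bicyclic adduct of a 2-pyrone and an alkyne; these reactions all start from the adduct of a 2-pyrone with one group at position 3, and a terminal alkyne; each holds 16 to 22 non-hydrogen atoms in all. All energies here are electronic, at ωB97M-V/def2-TZVP//B3LYP-D3(BJ)/def2-SVP in the gas phase, and a barrier is measured from the minimum at the reactant end of the path. On the card the middle eight tenths of the barriers run from 17.3 kcal/mol to 20.0 kcal/mol, around a median of 18.9 kcal/mol. Tried on its own members, each left out in turn, the median of the others misses the calculated barrier by 0.7 kcal/mol on the mean; 97% of these estimates lie within two kcal/mol. The other members' median gives this reaction 18.9 kcal/mol. Calculated, this reaction's barrier is 18.5 kcal/mol. Among the card's barriers this one lies inside the span that holds eight of ten. Estimate and calculation lie 0.4 kcal/mol apart, the estimate too high; on the mean the card errs by 0.7 kcal/mol, so this miss is the smaller. At the saddle point, in eight of ten of the card's reactions C6-C10 measures between 1.76 Å and 1.84 Å; the card's estimate is 1.79 Å, the calculated length 1.81 Å; in eight of ten of the card's reactions C7-O2 measures between 1.86 Å and 1.92 Å; the card's estimate is 1.90 Å, the calculated length 1.85 Å.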